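A forecaster working blind could see the structures, the bonds that change, the level and the medium, and it could see none of the numbers of the calculation. The reaction as drawn is `C[Se@:2](=[O:4])[C:6](C)(CCC(F)F)[CH3:3]>>C[Se:2][OH:4].C[C:6](CCC(F)F)=[CH2:3]`. The step drawn here, read from left to right, is a selenoxide syn elimination. In the reactant, Se2 bears a methyl group, the oxygen O4 and the carbon C6. C6 in turn bears C3, a second methyl group and a two-carbon chain that ends in a difluoromethyl group, and H3 is one of the hydrogens on C3. Reading the two sides against each other, H3-O4 forms, H3-C3 and C6-Se2 break, Se2-O4 drops to a single bond, and C3-C6 rises to a double bond.

The forecaster pictured O4 reaching over to take H3 from C3 in one cyclic transition state, with C6-Se2 breaking in the same movement. The forecaster reasoned that three carbon substituents on C6 would leave C6-Se2 weak and ready to lengthen. The forecaster thought the difluoromethyl group too remote to do more than ease that breaking a little. The transfer of H3 was expected to demand the most geometric organization, at a moderate cost. The forecaster reasoned that the strong new H3-O4 bond and the release of C6-Se2 would drive the step, and it expected a low barrier. At the transition state it expected H3 to stand short of its final distance from O4, and C6-Se2 should be clearly stretched. The forecaster concluded that both changes would be under way with neither complete, which would make the transition state central.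

How high the step stands is the first question. Energies are given in free energy (harmonic, 1 atm) at ωB97M-V/def2-TZVP//B3LYP-D3(BJ)/def2-SVP in the gas phase and a barrier is counted from the minimum at the reactant end of the path, unless something else is named. The calculation gives a barrier of 20.3 kcal/mol at ωB97M-V/def2-TZVP//B3LYP-D3(BJ)/def2-SVP in the gas phase, in free energy (harmonic, 1 atm), above the minimum at the reactant end of the path. The blind forecast of 19.0 kcal/mol for the barrier in free energy (harmonic, 1 atm) above the minimum at the reactant end of the path at ωB97M-V/def2-TZVP//B3LYP-D3(BJ)/def2-SVP in the gas phase was 1.3 kcal/mol too low, which counts as a hit. For the step as a whole, the computed profile holds a -11.2 kcal/mol reaction energy at ωB97M-V/def2-TZVP//B3LYP-D3(BJ)/def2-SVP in the gas phase, in free energy (harmonic, 1 atm), between the minima at the two ends of the path.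

The geometry comes next, beginning with the migrating hydrogen. On the carbon side, the optimised structures have H3-C3 at 1.10 Å at the reactant end of the path and H3-C3 at 1.29 Å at the transition state. On the oxygen side, the saddle point has H3-O4 at 1.33 Å. The forecast of 1.35 Å for H3-O4 was 0.02 Å too long, which counts as a hit. The finished acid has H3-O4 at 0.98 Å at the product end of the path.

The selenium end of the ring of reacting atoms is the other length in question. In the calculation it runs through C6-Se2 at 2.06 Å at the reactant end of the path and C6-Se2 at 2.56 Å at the transition state. The forecast of 2.35 Å for C6-Se2 was 0.21 Å too short. The torsion about C3-C6 comes out as an angle H3-C3-C6-Se2 of 6° at the transition state.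

What remains is how the electrons are shared out along the way. By bond order is meant the Wiberg bond order in the IAO basis, by charge the IAO charge, at B3LYP-D3(BJ)/def2-SVP. The selenium atom goes from Se2 with a charge of 1.04 e at the reactant end of the path to Se2 with a charge of 0.67 e at the transition state. The oxygen goes from O4 with a charge of -0.87 e at the reactant end of the path to O4 with a charge of -0.72 e at the transition state. The saddle point itself carries an H3-O4 bond order of 0.37, an H3-C3 bond order of 0.53 and a C6-Se2 bond order of 0.41. The same structure has a C3-C6 bond order of 1.30. The path has a single stage, and along the path H3-C3 and H3-O4 change together. Measured against the two ends, H3-O4 has made 42% of its change in bond order at the transition state, and H3-C3 has made 44% of its change in bond order. C6-Se2 has made 48% of its change in bond order. The three forming and breaking bonds have made 45% of their change in bond order on average. The blind forecast that the transition state would be central holds: the transition state is central.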